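Start with what sits on the reacting atoms in `CC[C:6](C)=[N+:2]=[N-:8].COC(=O)CC[C:3]#[CH:9]>>CC[C@@:6]1(C)[N:2]=[N:8][C:3](CCC(=O)OC)=[CH:9]1`. The diazo carbon C6 carries an ethyl and a methyl group, and beside it stand N2 and the terminal N8. On the alkyne, C9 is the bare end with its one hydrogen, while C3 holds a chain of two methylenes that ends in a methyl ester.

The step drawn here, read from left to right, is a 1,3-dipolar cycloaddition of a diazo compound to an alkyne. Two bonds form, C6-C9 and N8-C3, and a five-membered ring closes with C6, N2, N8, C3 and C9 in it. C6-N2 drops to a single bond, and the triple bond C9-C3 ends up a double bond.

How hard should that be, judging from the structures alone? The forecaster reasoned that the two alkyl groups on C6 would make the diazo compound a better donor. It also expected a cost in the transition state from building a quaternary centre at C6. The forecaster thought the ester too distant from C3 to help the alkyne accept electrons. As for the energy released, the forecaster argued that swapping two pi bonds for two sigma bonds should pay off strongly. It expected the quaternary carbon in the product to give some of that back.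

Now for the calculation. Unless something else is named, an energy here is an electronic energy at ωB97M-V/def2-TZVP on geometries from B3LYP-D3(BJ)/def2-SVP in the gas phase and a barrier is counted from the separated molecules. On that footing the calculation gives a barrier that comes to 11.0 kcal/mol above the separated molecules, in electronic energy at ωB97M-V/def2-TZVP//B3LYP-D3(BJ)/def2-SVP in the gas phase. The blind forecast of 16.0 kcal/mol for the barrier in electronic energy above the separated molecules at ωB97M-V/def2-TZVP//B3LYP-D3(BJ)/def2-SVP in the gas phase proved 5.0 kcal/mol too high.

The same saddle point carries other numbers too, one for each kind of energy. Zero-point energy comes next, with a barrier that comes to 12.6 kcal/mol above the separated molecules, in electronic energy with zero-point energy at ωB97M-V/def2-TZVP//B3LYP-D3(BJ)/def2-SVP in the gas phase. Enthalpy gives a barrier that comes to 11.7 kcal/mol above the separated molecules, in enthalpy at ωB97M-V/def2-TZVP//B3LYP-D3(BJ)/def2-SVP in the gas phase. Moving to free energy, the calculation arrives at a barrier that comes to 27.0 kcal/mol above the separated molecules, in free energy (harmonic, 1 atm) at ωB97M-V/def2-TZVP//B3LYP-D3(BJ)/def2-SVP in the gas phase. The treatment of low modes after Grimme lets each vibration's entropy lie between that of a harmonic oscillator and that of a free rotor, closer to the rotor the softer the vibration, while zero-point energy and enthalpy stay harmonic. Treated that way, the free energy shows a barrier that comes to 27.1 kcal/mol above the separated molecules, in free energy (low modes after Grimme, 1 atm) at ωB97M-V/def2-TZVP//B3LYP-D3(BJ)/def2-SVP in the gas phase. Changing the standard state of the harmonic free energy leaves a barrier that comes to 25.1 kcal/mol above the separated molecules, in free energy (harmonic, 1 M) at ωB97M-V/def2-TZVP//B3LYP-D3(BJ)/def2-SVP in the gas phase. With the low modes handled as just described, the same change leaves a barrier that comes to 25.3 kcal/mol above the separated molecules, in free energy (low modes after Grimme, 1 M) at ωB97M-V/def2-TZVP//B3LYP-D3(BJ)/def2-SVP in the gas phase.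

Next question: what does the choice of method do to the barrier? Level after level on the same structures (the saddle point and the minima on both sides, from B3LYP-D3(BJ)/def2-SVP), the barrier in electronic energy above the separated molecules in the gas phase reads 6.6 kcal/mol at B3LYP-D3(BJ)/def2-SVP, 10.5 kcal/mol at B3LYP-D3(BJ)/def2-TZVP, 6.7 kcal/mol at PBE0-D3(BJ)/def2-SVP and 11.0 kcal/mol at ωB97M-V/def2-TZVP. Going from B3LYP-D3(BJ)/def2-SVP to B3LYP-D3(BJ)/def2-TZVP//B3LYP-D3(BJ)/def2-SVP, in electronic energy in the gas phase, raises the barrier, counted from the separated molecules, by 3.9 kcal/mol. Going from B3LYP-D3(BJ)/def2-SVP to PBE0-D3(BJ)/def2-SVP//B3LYP-D3(BJ)/def2-SVP, in electronic energy in the gas phase, moves the barrier, counted from the separated molecules, by 0.1 kcal/mol: the two values count as about the same.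

Where does the step lead? The method behind the geometries gives a -50.2 kcal/mol reaction energy between the minima at the two ends of the path, in electronic energy at B3LYP-D3(BJ)/def2-SVP in the gas phase. The path ends at a -55.8 kcal/mol reaction energy between the minima at the two ends of the path, in electronic energy at ωB97M-V/def2-TZVP//B3LYP-D3(BJ)/def2-SVP in the gas phase. The free molecules show a -60.4 kcal/mol reaction energy between the separate, relaxed molecules of the two sides, in electronic energy at ωB97M-V/def2-TZVP//B3LYP-D3(BJ)/def2-SVP in the gas phase. The blind forecast of -45.0 kcal/mol for the reaction energy in electronic energy between the separate, relaxed molecules of the two sides at ωB97M-V/def2-TZVP//B3LYP-D3(BJ)/def2-SVP in the gas phase proved 15.4 kcal/mol too high.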